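The bonds to be made and broken, named by atom label, all sit in this reaction: `CC(C)(O[C:3](C)=[O:1])[CH:2]([OH:8])[CH3:6]>>CC(C)(O[C:3](C)([OH:1])[CH3:6])[CH:2]=[O:8]`. What changes in this step is this: a carbon-carbon bond forms, a hydrogen-oxygen bond forms, a carbon-carbon bond breaks, a hydrogen-oxygen bond breaks, a carbon-oxygen single bond becomes a double bond and a carbon-oxygen double bond becomes a single bond; the class of this step holds steps that start from one molecule, taken from two public data sets and computed anew, that share one pattern of such changes with it. For the class it counts which bonds change and which of them share an atom, nothing else in the molecule; no member has more than 10 non-hydrogen atoms.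

C3-C6 forms and C6-C2 breaks: the methyl carbon C6 leaves C2 and ends up on C3. O1-H8 forms and O8-H8 breaks: H8 leaves the hydroxyl oxygen O8 and ends up on the carbonyl oxygen O1. C2-O8 rises to a double bond, and C3-O1 drops to a single bond. At the saddle point C3, C6, C2, O8, H8 and O1 make a ring of six atoms.

The reactant is an open-chain, neutral acetate ester of a diol. Its carbonyl carbon C3 bears a methyl group, the double-bonded O1 and the ester oxygen. That oxygen leads on to a quaternary carbon with two methyl groups, and this carbon is joined to C2. C2 is a secondary alcohol carbon: it bears one hydrogen, the hydroxyl oxygen O8 with H8, and the methyl carbon C6.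

The product is a hemiketal carrying an aldehyde. C3 is now a saturated carbon bearing two methyl groups, C6 among them, along with the new hydroxyl group on O1 and the ether oxygen. C2 is now the aldehyde carbon, with its hydrogen and its double bond to O8.

Geometries from B3LYP-D3(BJ)/def2-SVP; on them electronic energies in the gas phase, barriers from the minimum at the reactant end of the path. 77.3 kcal/mol at B3LYP/def2-SVP, 75.5 kcal/mol at B3LYP-D3(BJ)/def2-SVP: this step's barrier moves by -1.8 kcal/mol between the two. Of its class 178 steps are computed alike: for them that move has a median of -0.9 kcal/mol, and eight of ten lie between -1.9 kcal/mol and 0.0 kcal/mol: this step lies inside that span. The class's median move, -0.9 kcal/mol, is smaller than the allowance, so it is the allowance that counts; for a next step computed alike expect the barrier at B3LYP-D3(BJ)/def2-SVP within 1.0 kcal/mol of its barrier at B3LYP/def2-SVP plus the class's median: the sum lay that near in eight of ten or more of the steps counted. This step's own barriers, 77.3 kcal/mol at B3LYP/def2-SVP and 75.5 kcal/mol at B3LYP-D3(BJ)/def2-SVP, differ by 1.8 kcal/mol; the class's median added gives a sum of 76.4 kcal/mol, 0.9 kcal/mol away: within the allowance. This step is itself among the 178 steps counted.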